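`C[c:5]1[n:6][n:9][n:2](-c2cccc(Cl)c2)[n:4]1`

C5-N6 and N2-N9 are the two bonds that have to break in `C[c:5]1[n:6][n:9][n:2](-c2cccc(Cl)c2)[n:4]1>>C[C:5]#[N+:4][N-:2]c1cccc(Cl)c1.[N:6]#[N:9]`, and no bond has to form. The step drawn here, read from left to right, is a loss of dinitrogen from a 2-substituted tetrazole to a nitrile imine. The ring as drawn holds five atoms, C5, N6, N9, N2 and N4, with a methyl group on C5 and a chlorine-bearing phenyl ring on N2. Cutting C5-N6 and N2-N9 takes the neighbouring pair N6 and N9 out of the ring, and this pair leaves as dinitrogen, with N6-N9 drawn as a triple bond. What stays behind is the open chain of C5, N4 and N2: C5-N4 is drawn as a triple bond, N4 carries a formal positive charge, N2 carries a formal negative charge, and the phenyl ring remains on N2.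

The saddle point of this step and the minima on both sides were optimised at B3LYP-D3(BJ)/def2-SVP in gas phase. Those structures stay fixed, and two further levels enter as single points on them: B3LYP-D3(BJ)/def2-TZVP keeps the functional and changes the basis set, while ωB97X-D/def2-SVP keeps the basis set and changes the functional. What does each change do to the barrier of this one saddle point? And how high is the barrier at each level? Unless something else is named, barriers are counted from the minimum at the reactant end of the path and given in electronic energy, in the gas phase, at B3LYP-D3(BJ)/def2-SVP. For the change of basis set, the calculation finds that going from B3LYP-D3(BJ)/def2-SVP to B3LYP-D3(BJ)/def2-TZVP//B3LYP-D3(BJ)/def2-SVP, in electronic energy in the gas phase, lowers the barrier, counted from the minimum at the reactant end of the path, by 3.4 kcal/mol. For the change of functional, the computed result is that going from B3LYP-D3(BJ)/def2-SVP to ωB97X-D/def2-SVP//B3LYP-D3(BJ)/def2-SVP, in electronic energy in the gas phase, raises the barrier, counted from the minimum at the reactant end of the path, by 10.5 kcal/mol. Now the heights themselves: in the calculation, keeping the structures of the saddle point and of the minima on both sides as B3LYP-D3(BJ)/def2-SVP gave them, the barrier in electronic energy above the minimum at the reactant end of the path in the gas phase is 38.3 kcal/mol at B3LYP-D3(BJ)/def2-SVP, 34.9 kcal/mol at B3LYP-D3(BJ)/def2-TZVP and 48.8 kcal/mol at ωB97X-D/def2-SVP.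

The same structures also serve for the energy between the two ends of the path. What reaction energy belongs to each level? The optimisation level comes with a 17.2 kcal/mol reaction energy at B3LYP-D3(BJ)/def2-SVP in the gas phase, in electronic energy, between the minima at the two ends of the path. The single points on those structures bring an 11.5 kcal/mol reaction energy at B3LYP-D3(BJ)/def2-TZVP//B3LYP-D3(BJ)/def2-SVP in the gas phase, in electronic energy, between the minima at the two ends of the path. The remaining entry is a 24.3 kcal/mol reaction energy at ωB97X-D/def2-SVP//B3LYP-D3(BJ)/def2-SVP in the gas phase, in electronic energy, between the minima at the two ends of the path.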